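Start with the groups on and next to the reacting atoms in `O=C(C(F)(F)F)[C:4]#[N+:8][S-:6].CC/[CH:3]=[CH:1]/C=O>>CC[C@@H:3]1[S:6][N:8]=[C:4](C(=O)C(F)(F)F)[C@H:1]1C=O`. The step drawn here, read from left to right, is a 1,3-dipolar cycloaddition of a nitrile sulfide to an alkene.

The molecule on the left of the plus sign carries a trifluoroacetyl group on C4: the carbonyl carbon of that group is bonded directly to C4, and three fluorine atoms sit on the carbon beyond it. C4 has a triple bond to N8. N8 bears a formal positive charge and is bonded to S6, a terminal sulfur with a formal negative charge.

The partner is an open-chain aldehyde with a carbon-carbon double bond, drawn as the trans alkene. C1 and C3 are the two carbons of its double bond, and each bears one hydrogen. The aldehyde group stands directly on C1, and the ethyl group stands directly on C3.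

The right side shows one neutral molecule. It contains a five-membered ring. Read in order, its members are C3, S6, N8, C4 and C1.

Two new bonds appear on this side: C4-C1 forms between the nitrile carbon and the alkene carbon bearing the aldehyde group, and S6-C3 forms between the sulfur and the alkene carbon bearing the ethyl group. C1-C3 drops to a single bond. C4-N8, a triple bond on the left, is drawn as a double bond on the right. The formal charges on N8 and S6 are gone, and no pair of bonded atoms comes apart. C1 and C3 are drawn as stereocentres, each with a defined configuration.

A reaction energy is the difference between the separate, relaxed molecules of the two sides; the geometries come from B3LYP-D3(BJ)/def2-SVP and stay the same at both levels; electronic energies in the gas phase are used throughout. This step's reaction energy reads -50.6 kcal/mol at M06-2X/def2-TZVP and -56.5 kcal/mol at ωB97M-V/def2-TZVP, a shift of -5.9 kcal/mol. For this class (792 counted steps), the same change of level shifts the reaction energy by -6.0 kcal/mol in the median, by -6.6 kcal/mol to -5.3 kcal/mol in eight of ten; this step is among those counted and lies inside that span. On a further step of the class, the reaction energy at ωB97M-V/def2-TZVP is estimated as the one at M06-2X/def2-TZVP less 6.0 kcal/mol, allowing 0.7 kcal/mol, that span's farthest reach from its median; that margin is on the change of level alone. For this step the rule yields -50.6 kcal/mol less 6.0 kcal/mol, that is -56.6 kcal/mol; the calculation at ωB97M-V/def2-TZVP has -56.5 kcal/mol; the difference, 0.1 kcal/mol, is inside the margin.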